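`c1ccc([C:9]#[N+:2][S-:6])cc1.Fc1ccc([C:1]#[CH:3])cc1`

Two new bonds have to be made, C9-C3 and S6-C1, in `c1ccc([C:9]#[N+:2][S-:6])cc1.Fc1ccc([C:1]#[CH:3])cc1>>Fc1ccc(-[c:1]2[s:6][n:2][c:9](-c3ccccc3)[cH:3]2)cc1`. As drawn, neither of them exists on the left, and no bond is marked as breaking. C9-N2 and C3-C1 are triple bonds on the left and bonds of a ring on the right.

As drawn, from left to right, this step is a 1,3-dipolar cycloaddition of a nitrile sulfide to an alkyne.

Distrust the shorthand and read the atoms one at a time. In `[S-:6][N+:2]#[C:9]c1ccccc1` C9 carries the unsubstituted phenyl ring and is triply bonded to N2, which has a positive formal charge; N2 is joined to S6, which has a negative formal charge. In `[CH:3]#[C:1]c1ccc(F)cc1` C1 carries the ring with the fluorine, and C3 carries the one hydrogen of the triple bond. The new links join C9 to C3 and S6 to C1. Counted out, the drawn product has a five-membered ring holding one sulfur and one nitrogen. C9 keeps its phenyl ring and C1 keeps its fluorophenyl ring there.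

All of that is bookkeeping from the drawing, and it gives neither a height nor a distance along the way. Terms need pinning down before any figure is trusted: unless something else is named, an energy here is an electronic energy at B3LYP-D3(BJ)/def2-SVP in the gas phase and a barrier is counted from the complex of the two partners. Likewise, the bond orders are of Wiberg's kind, in the IAO basis and the charges are IAO charges. The path has a single stage.

Where, then, does the transition state stand? The transition state lies at 19% of the stretch of the path in which the bonds change. Judged by how far the bond changes have come at the transition state, 18% on average (under 40% early, over 60% late), the transition state is early; the per cent of the stretch says where it lies on the way, which is another measure.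

How high is it? The climb comes out as a barrier that comes to 16.0 kcal/mol above the complex of the two partners, in electronic energy at B3LYP-D3(BJ)/def2-SVP in the gas phase. A second level gives a barrier that comes to 19.4 kcal/mol above the complex of the two partners, in electronic energy at ωB97M-V/def2-TZVP//B3LYP-D3(BJ)/def2-SVP in the gas phase.

A height says nothing on the atoms, so look at them. What do the pairs C9-C3 and S6-C1 show just beyond the saddle? The point at 25% of the stretch of the path in which the bonds change has an electronic energy at B3LYP-D3(BJ)/def2-SVP in the gas phase of 15.4 kcal/mol above the complex of the two partners, with 2.13 Å for C9-C3 (bond order 0.37), 2.87 Å for S6-C1 (0.23).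

Do these two contacts stay contacts, or do C9-C3 and S6-C1 reach the bond orders of real bonds near the close of the stretch? The point at 99% of that stretch has an energy of -57.7 kcal/mol, with 1.46 Å for C9-C3 (bond order 1.19), 1.87 Å for S6-C1 (1.07).

The point at 99% of that stretch is not the path's end: its energy stands 13.3 kcal/mol above the minimum at the product end of the path. The path as a whole gives a reaction energy of -71.0 kcal/mol between the minima at the two ends of the path, in electronic energy at B3LYP-D3(BJ)/def2-SVP in the gas phase.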